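`CC(=O)/[CH:2]=[N+:9](/C)[O-:7].C[C:4](C)=[CH:3]C(F)F`

Five atoms make up the ring in which the bonds change: C2, N9 and O7 of the nitrone, C3 and C4 of the alkene. The reaction as drawn is `CC(=O)/[CH:2]=[N+:9](/C)[O-:7].C[C:4](C)=[CH:3]C(F)F>>CC(=O)[C@@H:2]1[N:9](C)[O:7][C@@H:3](C(F)F)[C:4]1(C)C`.

The step drawn here, read from left to right, is a 1,3-dipolar cycloaddition of a nitrone to an alkene.

On the left, C2 carries a hydrogen and an acetyl group and is joined by a double bond to N9. N9 bears a methyl group and a positive formal charge, and O7, bonded to N9, bears the negative one. In the other partner C3 and C4 are joined by a double bond; C4 carries two methyl groups, C3 a hydrogen and the difluoromethyl group. On the right both formal charges are gone and a five-membered ring stands closed. C2-C4 is one new bond and O7-C3 is the other. C2-N9 drops to a single bond, and C4-C3 drops to a single bond. The transition state of the calculation is endo, with difluoromethyl as the reference group, and s-trans at the carbonyl group on C2.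

Two conventions come in for the path. The setting, unless another is named: electronic energy, B3LYP-D3(BJ)/def2-SVP, the gas phase, with a barrier measured from the complex of the two partners. By bond order is meant the Wiberg bond order in the IAO basis, by charge the IAO charge.

The atoms to watch are the pairs C2 with C4 and O7 with C3. The point at 3% of the stretch of the path in which the bonds change has an electronic energy at B3LYP-D3(BJ)/def2-SVP in the gas phase of 9.6 kcal/mol above the complex of the two partners, with 2.80 Å for C2-C4 (bond order 0.05), 2.51 Å for O7-C3 (0.06).

Where along the path does the transition state lie? The transition state is reached at 55% of the stretch of the path in which the bonds change.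

And how far have the two forming bonds come by then, counted in bond order? At the transition state the two forming bonds stand, on average, at 43% of their change in bond order; under 40% counts as early and over 60% as late, so it is central; the per cent of the stretch measures something else, the place on the way.

How high is that saddle point? The calculation finds a 22.3 kcal/mol barrier at B3LYP-D3(BJ)/def2-SVP in the gas phase, in electronic energy, above the complex of the two partners. Beside it stands a 24.8 kcal/mol barrier at ωB97M-V/def2-TZVP//B3LYP-D3(BJ)/def2-SVP in the gas phase, in electronic energy, above the complex of the two partners.

Do C2-C4 and O7-C3 change together, or one after the other? Along the path C2-C4 and O7-C3 change together. Along the path the bonds change in one stage.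

Is either of the two bonds in front at the transition state? At the transition state, C2-C4 and O7-C3 are about equally far along.

How far along the stretch must one go for each of them? C2-C4 has made half of its change by 60% of the stretch of the path in which the bonds change, and O7-C3 has made half of its change by 61% of that stretch.

Back to the pairs C2 with C4 and O7 with C3. The point at 74% of the stretch of the path in which the bonds change has an electronic energy at B3LYP-D3(BJ)/def2-SVP in the gas phase of 17.4 kcal/mol above the complex of the two partners, with 1.95 Å for C2-C4 (bond order 0.66), 1.82 Å for O7-C3 (0.64). The point at 74% of that stretch is not the path's end: its energy stands 28.9 kcal/mol above the minimum at the product end of the path. The step has a reaction energy of -11.5 kcal/mol at B3LYP-D3(BJ)/def2-SVP in the gas phase, in electronic energy, between the minima at the two ends of the path.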